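The bonds to watch in `COC[C@@H:7]1[CH:1]=[C:6](C)[O:8]1>>COC/[CH:7]=[CH:1]\[C:6](C)=[O:8]` are O8-C7, O8-C6, C1-C7 and C6-C1. What can you read off the left-hand side? A four-membered oxete ring made of C7, C1, C6 and O8. C1 and C6 share the double bond, and O8 is singly bonded to both C6 and C7. C6 carries a methyl group, C7 carries a methoxymethyl group and one hydrogen, and C1 carries one hydrogen. C7 is also a stereocentre as drawn.

Now look at the right-hand side: where has the ring gone? O8 is bonded to C6 alone, as a carbonyl oxygen, and nothing joins it to C7. O8-C7 breaks, and it is the one bond in this step that is lost outright. O8-C6 rises to a double bond. C1-C7 rises to a double bond as well, and C6-C1 drops to a single bond. Is any new bond needed between atoms that stood apart? None is: every pair bonded in the product is already bonded in the reactant. Count a double bond as two lines and you find five lines among these ring atoms on the left and five on the right, so what changes is where the bonds lie among the same atoms.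

The product is an open chain, an enone, with the methoxymethyl group on C7 and the carbonyl carbon C6 on the same side of the C1-C7 double bond, and C7 is no stereocentre there. One bond breaks, three change order, and all of it is a single step over one saddle point. What does that step cost?

No structure was relaxed in a solvent: each number there rests on single points at the gas-phase geometries and is set against the gas phase; energies are electronic, at B3LYP-D3(BJ)/def2-SVP, the barrier counted from the minimum at the reactant end of the path; 0.5 kcal/mol or less counts as about the same. The calculation finds a barrier of 27.6 kcal/mol in the gas phase for this opening of the ring. Acetonitrile lowers the barrier by 1.2 kcal/mol in the conductor-like model and lowers it by 1.1 kcal/mol in SMD. Toluene lowers the barrier by 0.6 kcal/mol in the conductor-like model and lowers it by 0.5 kcal/mol in SMD: the second counts as about the same as in the gas phase. Acetonitrile leaves the barrier 0.6 kcal/mol below where toluene leaves it, both in the conductor-like model. Charges are IAO charges. The labelled atoms are C1, C6, C7 and O8, the ring atoms of the reactant as drawn; at them O8-C7 breaks, O8-C6 and C1-C7 rise to double bonds, and C6-C1 drops to a single bond. Signs aside, the labelled atoms bear 0.18 e more charge at the transition state than at the reactant end of the path. In every 100 steps computed alike whose labelled atoms bear over 0.10 e more charge, signs aside, at the transition state, acetonitrile in the conductor-like model lowers the barrier in 64, raises it in 16 and leaves it about the same in 20: this step belongs to the 64 with the lower barrier; in SMD acetonitrile lowers this step's barrier.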